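A: The forecaster had the structures, the bonds that change, the level and the medium, and it saw no number of the calculation. The step before it was `CC[C:3]1=[CH:5][C@H:6]2[CH2:9][CH2:1][C@@H:8]1[C:4](C#N)=[C:2]2C#N>>CC[c:3]1[cH:5][cH:6][c:2](C#N)[c:4](C#N)[cH:8]1.[CH2:9]=[CH2:1]`.

B: What kind of step is that?

A: As drawn, from left to right, this step is a retro-Diels-Alder loss of an alkene from a bicyclooctadiene to an arene.

B: Then read me the reactant. What is joined to what?

A: Two bridgeheads, C6 and C8, are linked by three bridges. One is the saturated pair C9 and C1. The second runs through C2 and C4, which are doubly bonded to each other and each carry a cyano group. The third runs through C5 and C3, also doubly bonded, and the ethyl group sits on C3.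

B: Which bonds have to go to reach the products?

A: C6-C9 and C8-C1 break. C1-C9 rises to a double bond. That bridge leaves as ethylene, `C=C`. What stays behind is the benzene ring of `CCc1ccc(C#N)c(C#N)c1`, still bearing the ethyl group and both cyano groups.

B: And from that drawing alone, what did the forecaster reason?

A: The forecaster reasoned that the emerging benzene ring and the release of the bicyclic cage would make the step strongly exothermic. From that pull the saddle point should come early. The forecaster pictured breaking bonds that would be well stretched and a ring that would still fall short of a flat benzene ring. The forecaster argued that the same pull should ease the barrier.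

B: What about the two breaking bonds?

A: The forecaster judged them nearly equivalent single bonds between saturated carbons. Both should reach about the same stretched length at the saddle point, with C6-C9 marginally the shorter.

B: Now the calculation. Where do those two bonds start, and where do they stand at the saddle point?

A: The bicyclic cage starts out with C6-C9 at 1.57 Å at the reactant end of the path and C8-C1 at 1.57 Å. The transition state, with a single imaginary frequency of 527i cm-1, has C6-C9 at 2.13 Å at the transition state. The forecast of 2.18 Å for C6-C9 came out 0.05 Å too long, which counts as a hit. The other breaking bond comes in with C8-C1 at 2.11 Å. The forecast of 2.22 Å for C8-C1 came out 0.11 Å too long, which counts as a hit.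

B: What do the bonds around the ring do meanwhile?

A: Bond orders are Wiberg bond orders in the IAO basis and charges are IAO charges, at B3LYP-D3(BJ)/def2-SVP. The bond order of C6-C9 at the transition state, 0.45, and that of C8-C1, 0.46, are about the same. Around the ring the same structure has C6-C5 with a bond order of 1.21 at the transition state, C6-C2 with a bond order of 1.18 and C5-C3 with a bond order of 1.63. Further round stand C3-C8 with a bond order of 1.18, C8-C4 with a bond order of 1.18 and C4-C2 with a bond order of 1.46. The departing bridge has C1-C9 with a bond order of 1.44.

B: How far have the breaking bonds come, then?

A: C6-C9 stands at 53% of its change in bond order, and C8-C1 stands at 52% of its change in bond order. The blind forecast that the transition state would be early does not hold: the saddle point is central.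

B: Does either of the two bonds run ahead of the other on the way there?

A: At the transition state, C6-C9 and C8-C1 are about equally far along, and along the path C6-C9 and C8-C1 change together. C6-C9 makes up 49% of the stretching of the two breaking bonds in the imaginary mode, and C8-C1 makes up 51% of the stretching of the two breaking bonds in the imaginary mode. The path runs in one stage.

B: That leaves the height of the climb. What does it come to?

A: Barriers are counted from the minimum at the reactant end of the path; unless something else is named they are given in electronic energy, in the gas phase, at ωB97M-V/def2-TZVP//B3LYP-D3(BJ)/def2-SVP. The barrier in electronic energy above the minimum at the reactant end of the path in the gas phase, always with the saddle point and the minima on both sides as optimised at B3LYP-D3(BJ)/def2-SVP, comes to 31.2 kcal/mol at B3LYP-D3(BJ)/def2-SVP, 34.5 kcal/mol at M06-2X/6-311+G(d,p), 36.2 kcal/mol at M06-2X/6-31G(d), 34.0 kcal/mol at M06-2X/def2-TZVP and 37.1 kcal/mol at ωB97M-V/def2-TZVP. The blind forecast of 34.0 kcal/mol for the barrier in electronic energy above the minimum at the reactant end of the path at ωB97M-V/def2-TZVP//B3LYP-D3(BJ)/def2-SVP in the gas phase came out 3.1 kcal/mol too low.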